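What bonds does the step from this diazo ester and this cyclopropene change, and how does the step stand in its class?

In `COC(=O)[CH:4]=[N+:8]=[N-:1]` the ester group and one hydrogen sit on C4, which is double-bonded to N8; N8 carries the formal positive charge and N1, the terminal nitrogen, the formal negative charge. The other reactant, `C1[CH:7]=[CH:5]1`, is a three-membered ring with one methylene carbon. Its double bond joins C7 and C5, and each of these two carbons bears one hydrogen and the methylene carbon. The product is `COC(=O)[C@@H:4]1[N:8]=[N:1][C@@H:5]2C[C@H:7]12`. The step drawn here, read from left to right, is a 1,3-dipolar cycloaddition of a diazo compound to an alkene.

On the product side C4-C7 is a new bond and N1-C5 is a new bond. C4-N8 drops to a single bond, and C7-C5 drops to a single bond. The new ring of five atoms runs through C4, N8, N1, C5 and C7, with a double bond between N8 and N1. It shares the bond between C5 and C7 with the three-membered ring. C4 now bears the ester group, one hydrogen, N8 and C7. C5 bears one hydrogen, N1, C7 and the methylene carbon, and C7 bears one hydrogen, C4, C5 and the methylene carbon. The formal charges of the diazo group are gone from the product, and C4, C5 and C7 are drawn as stereocentres.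

The energies are electronic, in the gas phase; reaction energies are differences between the separate, relaxed molecules of the two sides; the two levels differ in how the energy is computed, not in the structures: the geometries are those of B3LYP-D3(BJ)/def2-SVP. This step's reaction energy reads -52.6 kcal/mol at B3LYP-D3(BJ)/def2-SVP and -57.7 kcal/mol at ωB97M-V/def2-TZVP: the reaction energy shifts by -5.1 kcal/mol. In this class, with 719 steps counted, the median shift is -5.9 kcal/mol and eight of ten fall between -7.4 kcal/mol and -4.4 kcal/mol; among those counted, this step lies inside that span. Given a further step of the class, take 5.9 kcal/mol off the value at B3LYP-D3(BJ)/def2-SVP, and the result estimates that step's reaction energy at ωB97M-V/def2-TZVP; 1.5 kcal/mol is the margin, that span's farthest reach from its median; such a margin covers the move from one level to the other and says nothing of the error left at the second. Worked on this step, -52.6 kcal/mol less 5.9 kcal/mol makes -58.5 kcal/mol; at ωB97M-V/def2-TZVP the calculation gives -57.7 kcal/mol, a gap of 0.8 kcal/mol, inside the margin.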